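The bonds to be made in `FC(F)[C:2](CCCC/[CH:4]=[CH:7]/[CH:8]=[CH2:5])=[CH2:3]>>FC(F)[C@@:2]12CCCC[C@H:4]1[CH:7]=[CH:8][CH2:5][CH2:3]2` are C5-C3 and C4-C2. Each of them joins one end of the diene unit, the chain C4, C7, C8, C5, to one carbon of the alkene unit, C2 and C3. No bond has to break outright. The three double bonds of the reactant give way: C7-C4, C5-C8 and C3-C2 each drops to a single bond, while C8-C7, drawn single between the two double bonds of the diene unit, rises to a double bond.

The reactant is a single open chain: C2 bears the difluoromethyl group and a terminal methylene carbon, C3, and a tether of four methylene groups runs from C2 to C4, where the diene unit starts. C5 is the other terminal methylene carbon, so both reacting units belong to one molecule. The C7-C4 double bond is drawn E. In the product, C2, C3, C5, C8, C7 and C4 make up a new six-membered ring that holds the C8-C7 double bond. C2, the four tether carbons and C4 make up a second six-membered ring, and the two rings share the C4-C2 bond. C2 now carries four carbon neighbours, the difluoromethyl carbon among them, and C4 keeps its hydrogen; both are stereocentres as drawn, the two ring-fusion carbons of the product. None of the bonds of the difluoromethyl group changes. The saddle point between reactant and product has the trans shape. How high is the barrier to this double ring closure?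

Energies are electronic, at B3LYP-D3(BJ)/def2-SVP; the barrier is counted from the minimum at the reactant end of the path; each number in a solvent rests on single points at the gas-phase geometries and is set against the gas phase; 0.5 kcal/mol or less counts as about the same. The closing of both rings carries a barrier of 18.4 kcal/mol in the gas phase in the calculation. For acetonitrile, the conductor-like model leaves the barrier unchanged to the tenth of a kcal/mol; SMD lowers it by 0.2 kcal/mol: both count as about the same as in the gas phase. For toluene, the conductor-like model leaves the barrier unchanged to the tenth of a kcal/mol; SMD lowers it by 0.2 kcal/mol: both count as about the same as in the gas phase. Acetonitrile and toluene leave the barrier about where the other does, 0.0 kcal/mol apart, both in the conductor-like model. The charges are IAO charges. The labelled atoms are the six carbons C2, C3, C4, C5, C7 and C8 as drawn, the two alkene carbons and the four diene carbons, at which C5-C3 and C4-C2 form, C7-C4, C5-C8 and C3-C2 drop to single bonds, and C8-C7 rises to a double bond. At the transition state the labelled atoms bear about as much charge, signs aside, as at the reactant end of the path. In every 100 steps computed alike whose labelled atoms bear about as much charge, signs aside, at the transition state, acetonitrile in the conductor-like model lowers the barrier in 47, raises it in 18 and leaves it about the same in 35: this step belongs to the 35 with about the same barrier; in SMD acetonitrile leaves this step's barrier about the same.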